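Two bonds have to be made in `C[N-:6][N+:4]#[C:5]C(F)(F)F.CC(=O)[C:1]#[CH:8]>>CC(=O)[c:1]1[n:6](C)[n:4][c:5](C(F)(F)F)[cH:8]1`: C5-C8 and N6-C1. No bond has to be broken outright: every pair of atoms bonded in the reactants stays bonded in the product. Three bonds stay in place with a changed order: N4-N6, C5-N4 and C8-C1.

The left-hand reactant is a nitrile imine. Its atoms run from the methyl group through N6 and N4 to C5, and C5 carries the trifluoromethyl group. As drawn, N6 bears the negative formal charge, N4 bears the positive one, and C5-N4 is a triple bond. The other reactant is an ynone: C8 is the terminal alkyne carbon with its hydrogen, C1 is the alkyne carbon joined to the acetyl group, and C8-C1 is the triple bond. The nitrile imine thus offers two ends, N6 and C5, and the triple bond offers two ends, C1 and C8. In this reaction N6 pairs with C1 and C5 pairs with C8, so the acetyl group ends up on the ring carbon next to the methylated nitrogen.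

At the saddle point the reacting atoms form a ring of five: C1, N6, N4, C5 and C8. The product is a pyrazole whose ring runs C1, N6, N4, C5, C8 and back to C1. N6 keeps its methyl group and is bonded to C1, which carries the acetyl group. C5 keeps the trifluoromethyl group and is bonded to C8, the one ring carbon that carries a hydrogen. N4 carries no substituent in either reactant or product, and neither nitrogen bears a formal charge in the product as drawn.

How high is the barrier to this step? No structure was relaxed in a solvent: each number there rests on single points at the gas-phase geometries and is set against the gas phase; energies are electronic, at B3LYP-D3(BJ)/def2-SVP, the barrier counted from the complex of the two partners; 0.5 kcal/mol or less counts as about the same. For this step the calculation gives a barrier of 4.6 kcal/mol in the gas phase. The conductor-like model raises the barrier by 0.1 kcal/mol in acetonitrile and raises it by 0.1 kcal/mol in toluene: both count as about the same as in the gas phase. SMD raises the barrier by 0.4 kcal/mol in acetonitrile and raises it by 0.5 kcal/mol in toluene: both count as about the same as in the gas phase. Which of the two continuum models is used, the conductor-like one or SMD, moves the barrier by no more than 0.5 kcal/mol for either solvent. Charges are IAO charges. The labelled atoms are C1 and C8 of the ynone's triple bond and N6, N4 and C5 of the nitrile imine, and the bonds that change at them are the new C5-C8 and N6-C1 and the existing N4-N6, C5-N4 and C8-C1. Signs aside, the labelled atoms bear 0.15 e less charge at the transition state than at the reactant end of the path. Take 100 steps computed alike whose labelled atoms bear over 0.10 e less charge, signs aside, at the transition state: acetonitrile in the conductor-like model lowers the barrier in 31 of them, leaves it about the same in 36 and raises it in 33; this step is among the 36 with about the same barrier; in SMD acetonitrile leaves this step's barrier about the same.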